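Start with what the drawing shows. In `C/[C:4](=[N:3]\N)[CH:1](C)[CH:8]=O`, C1 is a carbon bearing one hydrogen, a methyl group and the formyl carbon C8. Its other neighbour is C4, which carries a methyl group of its own and is doubly bonded to N3. N3 in turn holds an amino group. In `C/[C:4]([N:3](N)[CH:8]=O)=[CH:1]/C` the formyl group sits on N3. What has to happen to get from one drawing to the other? C8-N3 forms and C1-C8 breaks. C1-C4 rises to a double bond, and C4-N3 drops to a single bond. The formyl group thus moves from carbon to nitrogen across the three-atom chain made of C1, C4 and N3. At the saddle point the reacting atoms form a ring of four atoms: C1, C4, N3 and C8.

A sceptic stops here. The drawings tell which bonds change, and nothing about the cost. How high is the barrier for such a shift? And before any number is accepted, what kind of number is it, and counted from where? The convention comes ahead of the energies: the level is B3LYP-D3(BJ)/def2-SVP in the gas phase and the energies are given in electronic energy, unless something else is named; a barrier is counted from the minimum at the reactant end of the path.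

With that fixed, the optimised saddle point stands at a barrier in electronic energy above the minimum at the reactant end of the path at B3LYP-D3(BJ)/def2-SVP in the gas phase that comes to 41.6 kcal/mol. Where does the product end lie? The same calculation finds a -6.6 kcal/mol reaction energy in electronic energy between the minima at the two ends of the path at B3LYP-D3(BJ)/def2-SVP in the gas phase.

One value is one value. What does the dispersion term contribute to it? With that term left out, the result is a barrier in electronic energy above the minimum at the reactant end of the path at B3LYP/def2-SVP//B3LYP-D3(BJ)/def2-SVP in the gas phase that comes to 41.4 kcal/mol, and at B3LYP-D3(BJ)/def2-SVP, in electronic energy, the D3(BJ) dispersion term moves the barrier, counted from the minimum at the reactant end of the path, by 0.3 kcal/mol, which counts as about the same.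

What do the two remaining levels make of the same structures? The single points yield a barrier in electronic energy above the minimum at the reactant end of the path at M06-2X/def2-TZVP//B3LYP-D3(BJ)/def2-SVP in the gas phase that comes to 43.1 kcal/mol. Set against the geometry's own level, going from B3LYP-D3(BJ)/def2-SVP to M06-2X/def2-TZVP//B3LYP-D3(BJ)/def2-SVP, in electronic energy in the gas phase, raises the barrier, counted from the minimum at the reactant end of the path, by 1.5 kcal/mol. For the product end, this level returns a -6.0 kcal/mol reaction energy in electronic energy between the minima at the two ends of the path at M06-2X/def2-TZVP//B3LYP-D3(BJ)/def2-SVP in the gas phase.

The remaining level is asked the same questions. Its answer for the product end is a -4.7 kcal/mol reaction energy in electronic energy between the minima at the two ends of the path at ωB97M-V/def2-TZVP//B3LYP-D3(BJ)/def2-SVP in the gas phase. For the height of the saddle point it has a barrier in electronic energy above the minimum at the reactant end of the path at ωB97M-V/def2-TZVP//B3LYP-D3(BJ)/def2-SVP in the gas phase that comes to 43.2 kcal/mol. As for the shift, going from B3LYP-D3(BJ)/def2-SVP to ωB97M-V/def2-TZVP//B3LYP-D3(BJ)/def2-SVP, in electronic energy in the gas phase, raises the barrier, counted from the minimum at the reactant end of the path, by 1.5 kcal/mol.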